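`CO[C@H:2]([C:8]#[CH:1])[O:7][CH:9]=[CH2:3]`

A: Start from the bonds. C3-C1 forms, O7-C2 breaks. The reactant is `CO[C@H:2]([C:8]#[CH:1])[O:7][CH:9]=[CH2:3]` and the product `CO[CH:2]=[C:8]=[CH:1][CH2:3][CH:9]=[O:7]`.

B: Let me trace the atoms. C2 carries a methoxy group, the alkyne carbon C8 and the oxygen O7. O7 is joined to C9, and C9 is doubly bonded to the terminal methylene C3. C1 is the terminal alkyne carbon.

A: Yes, and the chain C1, C8, C2, O7, C9, C3 is what closes up. At the transition state the reacting atoms form a ring of six atoms.

B: Then the bonds in between have to shift as well. What do the drawings show for them?

A: C9-O7 rises to a double bond, giving the aldehyde. C2-C8 rises to a double bond. C3-C9 drops to a single bond. The triple bond C8-C1 is drawn as a double bond in the product, so C2, C8 and C1 end up as an allene.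

B: Good. My questions: where on the path does the transition state lie, how far has each of the two sigma bonds come there, and how high is the barrier? Is there any intermediate on the way?

A: On the last question, the path runs in one stage. Two conventions for everything that comes now: the bond orders are of Wiberg's kind, in the IAO basis. Also, the level is B3LYP-D3(BJ)/def2-SVP in the gas phase and the energies are given in electronic energy, unless something else is named; a barrier is counted from the minimum at the reactant end of the path.

B: Then walk me along it from the reactant end. Where do C3 and C1 stand at the start of the stretch, and what is the state of the bond from O7 to C2?

A: In the calculation, at 1% of the stretch of the path in which the bonds change the electronic energy at B3LYP-D3(BJ)/def2-SVP in the gas phase is 12.2 kcal/mol above the minimum at the reactant end of the path, with C3-C1 at 2.75 Å (bond order 0.04), O7-C2 at 1.48 Å (0.84).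

B: Where does the top come?

A: On the computed path, the transition state comes at 37% of the stretch of the path in which the bonds change. As a verdict on its position, judged by how far the bond changes have come, the transition state is early.

B: And the two sigma bonds at that geometry?

A: There, at the transition state, C3-C1 is less advanced than O7-C2. The marks for each bond are these: O7-C2 is half changed at 37% of the stretch of the path in which the bonds change, and C3-C1 is half changed at 55% of that stretch.

B: Now show me a point beyond the top. I want the same two distances and bond orders again, with the energy.

A: Past the saddle point, at 51% of the stretch of the path in which the bonds change the electronic energy at B3LYP-D3(BJ)/def2-SVP in the gas phase is 19.3 kcal/mol above the minimum at the reactant end of the path, with C3-C1 at 2.18 Å (bond order 0.44), O7-C2 at 1.99 Å (0.28).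

B: That leaves the height of the barrier itself.

A: The path's own level yields a barrier in electronic energy above the minimum at the reactant end of the path at B3LYP-D3(BJ)/def2-SVP in the gas phase that comes to 22.0 kcal/mol.

B: Is there a second energy on the same geometry?

A: Yes, a single-point evaluation finds a barrier in electronic energy above the minimum at the reactant end of the path at ωB97M-V/def2-TZVP//B3LYP-D3(BJ)/def2-SVP in the gas phase that comes to 27.5 kcal/mol.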